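An aldehyde carbon and the carbon of methanol are the two reacting centres in this step: `NC(=O)CC[CH:6]=[O:2].O[CH3:5]>>NC(=O)CC[CH:6]([OH:2])[CH2:5]O`. Its class: steps of two public data sets, computed anew, in which bonds between the same elements form, break and change their order in the same pattern.

In the aldehyde, C6 carries O2 through a double bond, one hydrogen, and a chain of two methylene groups that ends in a primary amide. Those two methylene groups separate C6 from the amide carbon. The amide group has no labelled atom, and it stands unchanged on both sides of the drawing. In methanol, C5 carries a hydroxyl group and three hydrogens, and one of those three hydrogens is named H5. The hydroxyl group on C5 also has no labelled atom, and it too is the same on both sides. The drawing holds just these two molecules, with no acid, base or metal beside them, so H5 has to reach O2 within the pair.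

Two bonds form, one breaks, and one drops in order. The new C6-C5 bond joins the two molecules through their carbons. The C5-H5 bond breaks, and H5 ends up on the aldehyde oxygen, where the new O2-H5 bond forms. The C6-O2 bond drops to a single bond. At the saddle point the reacting atoms C6, O2, H5 and C5 form a ring of four atoms.

The product has a new carbon-carbon bond between two neighbouring carbons that each bear a hydroxyl group: C6 now bears the hydroxyl group made from O2 and the former H5, and C5 keeps its hydroxyl group and two hydrogens.

Electronic energies in the gas phase, barriers from the separated molecules; both levels on geometries from B3LYP-D3(BJ)/def2-SVP. 74.3 kcal/mol at M06-2X/def2-TZVP, 74.8 kcal/mol at ωB97M-V/def2-TZVP: this step's barrier moves by +0.5 kcal/mol between the two. Of its class 89 steps are computed alike: for them that move has a median of +0.6 kcal/mol, and eight of ten lie between -0.9 kcal/mol and +1.2 kcal/mol: this step lies inside that span. Add the class's median to a barrier at M06-2X/def2-TZVP: in eight of ten or more of these steps the sum lay within 1.5 kcal/mol of the barrier at ωB97M-V/def2-TZVP; on a next step of the class allow for as much. For this step too the sum came within the allowance: 74.9 kcal/mol, 0.1 kcal/mol from its barrier at ωB97M-V/def2-TZVP; with nothing added the two barriers lie 0.5 kcal/mol apart; this step is one of the 89 steps counted.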